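A: Start from the drawings. The hydroxy member is `C/[C:8](O)=[C:4](/N)[C:9](O)=[O:1]`, the methyl member `C[C:9](=[O:1])/[C:4](N)=[C:8](\C)O`. In each, C8 carries a methyl group and a hydroxyl group, C4 carries the amino group, and C9 is the carbonyl carbon bonded to O1.

B: And what has to happen?

A: C8-O1 forms, which closes a ring of four atoms: O1, C9, C4 and C8. C4-C8 drops to a single bond, C9-C4 rises to a double bond, and C9-O1 drops to a single bond. The hydroxy member ends as `CC1(O)OC(O)=C1N`, the methyl member as `CC1=C(N)C(C)(O)O1`.

B: Where does the varied group sit?

A: On C9. That atom takes no new bond itself, but it is joined to O1, which does.

B: What would one expect from the structures alone?

A: The forecaster reasoned that a ketone should pull on the amino-substituted alkene more strongly than an acid, since the acid hydroxyl was thought to feed its own carbonyl. It reasoned that the methyl reactant would therefore be the more stabilised and would give up more on the way to the saddle point. The forecaster also thought that two oxygens on the new alkene carbon should steady the hydroxy product. Both arguments should place the hydroxy barrier below the methyl one, by a small gap.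

B: Then the energies. On what footing?

A: For the convention, what follows is electronic energy at ωB97M-V/def2-TZVP on geometries from B3LYP-D3(BJ)/def2-SVP in the gas phase wherever nothing else is named, with each barrier counted from the minimum at the reactant end of the path. On the two barriers: the blind forecast that the hydroxy member would have the lower barrier does not hold: the barrier in electronic energy above the minimum at the reactant end of the path at ωB97M-V/def2-TZVP//B3LYP-D3(BJ)/def2-SVP in the gas phase for the methyl member, 41.8 kcal/mol, is lower than that for the hydroxy member, 51.6 kcal/mol.

B: And the gap itself?

A: The calculation gives it directly: the barrier in electronic energy above the minimum at the reactant end of the path at ωB97M-V/def2-TZVP//B3LYP-D3(BJ)/def2-SVP in the gas phase of the hydroxy member lies 9.8 kcal/mol above that of the methyl member. On the size of the gap: the blind forecast of 2.0 kcal/mol for the gap by which the hydroxy member would lie below the other, both barriers taken in electronic energy above the minimum at the reactant end of the path at ωB97M-V/def2-TZVP//B3LYP-D3(BJ)/def2-SVP in the gas phase, came out 11.8 kcal/mol too large.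

B: Now the new bond at each saddle point. How long is it?

A: In the calculation, C8-O1 at the transition state of the hydroxy member, 1.94 Å, is shorter than that bond at the transition state of the methyl member, 2.00 Å.

B: How far along in bond order?

A: A definition to begin with: by bond order is meant the Wiberg bond order in the IAO basis, at B3LYP-D3(BJ)/def2-SVP. By that count, the share of its change in bond order that C8-O1 has made at the transition state of the methyl member, 45%, is smaller than that at the transition state of the hydroxy member, 53%. As for position on the path, the transition state is central in both members.

B: Where does each step end?

A: According to the calculation, the reaction energy in electronic energy between the minima at the two ends of the path at ωB97M-V/def2-TZVP//B3LYP-D3(BJ)/def2-SVP in the gas phase for the methyl member, 27.1 kcal/mol, is lower than that for the hydroxy member, 44.4 kcal/mol.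

B: And at the level of the geometries themselves?

A: There the calculation gives a barrier of 55.9 kcal/mol in electronic energy above the minimum at the reactant end of the path at B3LYP-D3(BJ)/def2-SVP in the gas phase for the hydroxy member. Beside it stands a barrier of 45.3 kcal/mol in electronic energy above the minimum at the reactant end of the path at B3LYP-D3(BJ)/def2-SVP in the gas phase for the methyl member.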